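Nothing is taken on trust here, so start where every bond is still as drawn. The reactant is `N[CH:4]1[CH2:2][C:8](=O)CC[CH:1]1O`, a six-membered ring. C4 carries the amino group and C1 the hydroxyl group, and the two are neighbours in the ring. C4 is also joined to the methylene carbon C2. C2 in turn is joined to the carbonyl carbon C8. Two further methylene groups lead from C8 back to C1.

The products are `O=[C:8]1CC[CH:1]1O` and `N[CH:4]=[CH2:2]`. Reading one side against the other gives the list of changes. C1-C4 breaks. C2-C8 breaks. C1-C8 forms, so a four-membered ring closes around the carbonyl group. C4-C2 rises to a double bond as that pair of carbons leaves with the amino group. The four reacting atoms, C1, C4, C2 and C8, make up a ring of four in the transition state.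

What has to be known? How do the two breaking bonds stand in sequence along the path? Where on the path is the top, and how high is it? How do the three carbon-carbon contacts stand near the middle and at the product end?

Before any number can be weighed, its meaning has to be fixed. On the bonds, by bond order is meant the Wiberg bond order in the IAO basis, by charge the IAO charge. On the energies, the level is B3LYP-D3(BJ)/def2-SVP in the gas phase and the energies are given in electronic energy, unless something else is named; a barrier is counted from the minimum at the reactant end of the path.

Now the sequence. Two ring bonds have to go, and the drawing gives no hint of their timing. The calculation settles this much: along the path C1-C4 changes before C2-C8.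

A statement of sequence deserves a look at the molecule itself. The thing to check in the middle of the stretch is the state of each of the three contacts, side by side with the energy. The calculation gives this for the molecule there: 50% into the stretch of the path in which the bonds change, the electronic energy at B3LYP-D3(BJ)/def2-SVP in the gas phase stands at 77.7 kcal/mol above the minimum at the reactant end of the path; C1-C8 is 1.99 Å long (bond order 0.47), C1-C4 is 2.56 Å long (0.18), C2-C8 is 1.64 Å long (0.77).

Where is the top of the path from here? According to the calculation, the transition state comes at 54% of the stretch of the path in which the bonds change.

How high is that top? The path's own level yields a 78.7 kcal/mol barrier in electronic energy above the minimum at the reactant end of the path at B3LYP-D3(BJ)/def2-SVP in the gas phase. A sceptic asks for a second opinion on the same geometries, and the calculation supplies an 83.5 kcal/mol barrier in electronic energy above the minimum at the reactant end of the path at ωB97M-V/def2-TZVP//B3LYP-D3(BJ)/def2-SVP in the gas phase.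

What remains is the far side. The points to inspect are whether the new ring bond has reached a normal length, what is left between the departing two-carbon fragment and the ring, and where the energy stands. Close to the product end the calculation finds that 98% into the stretch of the path in which the bonds change, the electronic energy at B3LYP-D3(BJ)/def2-SVP in the gas phase stands at 49.2 kcal/mol above the minimum at the reactant end of the path; C1-C8 is 1.62 Å long (bond order 0.87), C1-C4 is 2.92 Å long (0.00), C2-C8 is 2.47 Å long (0.09).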